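`CC(C)/[CH:9]=[S+:4]/[O-:6].C1CC([CH:2]=[CH2:7])C1`

Which atoms make up the ring in which the bonds change when this sulfine meets this alkene?

The ring holds five reacting atoms at the saddle point, C9, S4, O6, C7 and C2, in the reaction `CC(C)/[CH:9]=[S+:4]/[O-:6].C1CC([CH:2]=[CH2:7])C1>>CC(C)[C@H:9]1[S:4][O:6][CH2:7][C@@H:2]1C1CCC1`. As drawn, from left to right, this step is a 1,3-dipolar cycloaddition of a sulfine (a thiocarbonyl oxide) to an alkene. This sulfine has two forms, and this step starts from the one with the larger group on carbon across from the oxygen; its barrier and reaction energy count from that form alone.

Let us take the two molecules in turn. The sulfine `CC(C)/[CH:9]=[S+:4]/[O-:6]` has S4 in the middle of the chain C9, S4, O6. C9 bears an isopropyl group and one hydrogen and is double-bonded to S4, which carries the formal positive charge, and O6 carries the formal negative charge. The alkene `C1CC([CH:2]=[CH2:7])C1` has a double bond between C2, which bears a cyclobutyl group and one hydrogen, and C7, a methylene end. Two bonds form: C9-C2 and O6-C7. C9-S4 drops to a single bond, and so does C2-C7. The saddle point is exo, with cyclobutyl as the reference group. The product `CC(C)[C@H:9]1[S:4][O:6][CH2:7][C@@H:2]1C1CCC1` has a new five-membered ring of one sulfur, one oxygen and three carbons, with no formal charge on S4 or O6.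

In this class two molecules meet at the saddle point; level, geometries and harmonic frequencies: B3LYP-D3(BJ)/def2-SVP, gas phase; both barriers count from the separated molecules. No vibration is ever at rest; what all of them keep at absolute zero is the zero-point energy, and its change enters the barrier. In electronic energy the barrier is 11.1 kcal/mol, with zero-point energy 12.6 kcal/mol: this step's correction comes to +1.5 kcal/mol. +1.5 kcal/mol is the median correction over 491 of the class's steps, and +1.3 kcal/mol to +1.8 kcal/mol holds four in five of them; the step told here lies inside that range. For a further step of the class: its electronic barrier plus 1.5 kcal/mol, margin 0.3 kcal/mol: enough in at least four of five counted steps. Here: 11.1 kcal/mol plus 1.5 kcal/mol makes 12.6 kcal/mol, against 12.6 kcal/mol computed: 0.0 kcal/mol apart, inside the margin. A basis as small as def2-SVP describes oxidised sulfur poorly. With the geometries unchanged, a better level, ωB97M-V/def2-TZVP, gives this step an electronic barrier of 22.2 kcal/mol.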